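Look at the molecule on the board: `CC(C)(O)CC=O`, and with labels `C[C:6](C)([OH:9])[CH2:3][CH:5]=[O:4]`. Read it from the middle. C6 is a carbon with four neighbours: two methyl groups, the hydroxyl oxygen O9 and the methylene carbon C3. C3 is bonded on to C5, the aldehyde carbon, and C5 has a double bond to O4. What does the first step change? In step 1 C5-O9 forms and C3-C5 and C6-O9 break.

Take those three changes to the drawing. In the reactant O9 sits on C6; in the products it sits on C5, with its hydrogen in place. In the reactant C5 hangs on C3; in the products the two belong to different molecules. What remains for C6 and C3? C6-C3 rises to a double bond. That gives two molecules: `C=C(C)C`, which is isobutene, labelled `C[C:6](C)=[CH2:3]`, and `O=CO`, which is formic acid, labelled `[O:4]=[CH:5][OH:9]`. Check the acid: C5 bears its hydrogen, its double bond to O4 and now the hydroxyl group of O9. Check the alkene: C6 keeps both methyl groups, and C3 is a methylene end.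

What shape does the saddle point have? There the reacting atoms form a ring of four atoms: C5, O9, C6 and C3. What do the three bonds measure in it? The optimised structure has lengths of 1.62 Å for C5-O9 and 1.73 Å for C3-C5 and 2.08 Å for C6-O9 at the saddle point of step 1. Lengths are one measure; you also want bond orders. A word on terms: by bond order is meant the Wiberg bond order in the IAO basis, by charge the IAO charge, at B3LYP-D3(BJ)/def2-SVP on the data set's geometries. For the forming bond and the carbon-carbon bond that breaks, the computed values are a C5-O9 bond order of 0.65 at the saddle point of step 1 and a C3-C5 bond order of 0.67. The carbon-oxygen bond that breaks and the bond between the two alkene carbons show a C6-O9 bond order of 0.27 and a C6-C3 bond order of 1.20.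

Now you need a height, and a height needs its conventions. A barrier counts from the side before its step, each molecule optimised on its own, and stands, like every energy here, at B3LYP-D3/TZVP in the gas phase; all are electronic energies, without zero-point or thermal corrections. From the RGD1 data set come the energies, at B3LYP-D3/TZVP; from us the bond orders and charges, at B3LYP-D3(BJ)/def2-SVP on its geometries; the set tied each saddle point to its reaction by a trained classifier and reports no path followed from any of them at a DFT level. How high is the saddle point of this step? The calculation finds a barrier of 51.1 kcal/mol for step 1. For the two sides of the step it gives a reaction energy of 7.5 kcal/mol for step 1.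

Before you carry any label onward, one remark. Which of several like atoms carries a label into the next step is our convention, no finding; otherwise an atom keeps its label throughout.

Now the second step. Its reactant side is the pair you have just drawn, `[CH2:3]=[C:6](C)C` and `[O:4]=[CH:5][OH:9]`. Each has one double bond among the labelled atoms: C6 to C3 in the alkene, C5 to O4 in the acid. What changes? In step 2 C6-C5 and C3-O4 form. Put the two new bonds into the drawing, and the two molecules are joined at both ends of each double bond. C6-C3 drops to a single bond, and C5-O4 drops to a single bond.

The product is `CC1(C)CO[C@H]1O`, labelled `C[C:6]1(C)[C@H:5]([OH:9])[O:4][CH2:3]1`. It is a ring of four atoms, three carbons and one oxygen. Go round it by label: C6, C5, O4, C3 and back to C6. C6 bears its two methyl groups. C5 has a hydrogen and the hydroxyl group of O9, and it is drawn as a stereocentre. C3 is a methylene group between C6 and O4.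

And the saddle point? Here too the reacting atoms form a ring of four atoms. In the calculation it shows lengths of 1.90 Å for C6-C5 and 2.04 Å for C3-O4 at the saddle point of step 2. The two new bonds come with a C6-C5 bond order of 0.47 and a C3-O4 bond order of 0.36. The alkene's carbon-carbon bond and the acid's carbon-oxygen bond have a C6-C3 bond order of 1.25 and a C5-O4 bond order of 1.24. How high this time? Computed for it is a barrier of 56.1 kcal/mol for step 2. Between its two sides stands a reaction energy of 9.2 kcal/mol for step 2. For the other direction you get a reverse barrier of 46.9 kcal/mol for step 2.

Set the opening drawing beside the closing one. From the first structure to the last, by the labels: C5-O9, C6-C5 and C3-O4 are there at the end and were not at the start; C3-C5 and C6-O9 were there at the start and are not at the end.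

Now lay the two steps end to end, with one caution. This chain is our joining of separate entries of the data set: one entry's product side is the next entry's reactant side, and its energies in the two entries agree within 0.05 kcal/mol. Whether a molecule would take this road is not something that the numbers say.

On the common scale you find the saddle point of step 1 lying 51.1 kcal/mol above the starting molecule. Next comes the products of step 1 lying 7.5 kcal/mol above the starting molecule. On the size of the barriers: the largest barrier is step 2's, 56.1 kcal/mol; the largest rise, 63.6 kcal/mol, runs from the starting molecule to step 2's saddle point; both end at that saddle point: judged by electronic energy, no step of this chain is called the slowest. Stand on the middle side, alkene plus acid: from the products of step 1 it is 43.6 kcal/mol back over step 1's saddle point and 56.1 kcal/mol on over step 2's: the way back is the lower one. On where it all finishes: this chain ends 16.7 kcal/mol above the starting molecule. The bookkeeping for the second step: the saddle point of step 2 lies 63.6 kcal/mol above the starting molecule: the products of step 1 lie 7.5 kcal/mol above the starting molecule, and step 2's barrier of 56.1 kcal/mol comes on top of that. And the top of the chain? No point of this chain lies higher than the saddle point of step 2, 63.6 kcal/mol above the starting molecule. From the starting molecule to the saddle point of step 2 this chain rises by 63.6 kcal/mol: the largest rise from any of its points to a later saddle point.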